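What do the drawn structures say before any energy is asked for? In `CS[C:4]([CH2:3][O:2][CH:6]=[CH2:5])=[CH2:1]` the oxygen O2 links a vinyl group, C6 and C5, to the methylene C3. C3 is bonded to C4, and C4 carries a methylthio group and a terminal methylene, C1. In `CS[C:4](=[CH2:3])[CH2:1][CH2:5][CH:6]=[O:2]` the carbon chain has been joined up. C5-C1 forms and O2-C3 breaks. C6-O2 rises to a double bond and C3-C4 rises to a double bond. C5-C6 drops to a single bond and C4-C1 drops to a single bond. The methylthio group stays on C4 throughout. At the transition state the reacting atoms form a ring of six atoms, in the boat shape.

How high would one put such a step from the structures alone? The forecaster reasoned that a cyclic shift of this kind should cost a moderate amount. It reasoned that a sulfur lone pair next to C4 should ease the climb somewhat. The forecaster expected a boat to lie above a chair, and the guess for the barrier should therefore sit above a usual chair value. For the reaction energy, the forecaster argued that trading a carbon-oxygen single bond and a carbon-carbon double bond for a carbonyl group and a carbon-carbon single bond should leave the aldehyde clearly below the ether. It thought that the methylthio group would change this balance hardly at all.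

Which number is meant by the barrier? A convention has to be fixed: what follows is electronic energy at ωB97M-V/def2-TZVP on geometries from B3LYP-D3(BJ)/def2-SVP in the gas phase wherever nothing else is named, with each barrier counted from the reactant at its lowest located minimum. For the boat saddle point the calculation finds a barrier of 35.1 kcal/mol in electronic energy above the reactant at its lowest located minimum at ωB97M-V/def2-TZVP//B3LYP-D3(BJ)/def2-SVP in the gas phase. On that height, the blind forecast of 34.0 kcal/mol for the barrier in electronic energy above the reactant at its lowest located minimum at ωB97M-V/def2-TZVP//B3LYP-D3(BJ)/def2-SVP in the gas phase lies 1.1 kcal/mol under the calculated value and counts as a hit. The two sides are separated by a reaction energy of -19.0 kcal/mol in electronic energy between the separate, relaxed molecules of the two sides at ωB97M-V/def2-TZVP//B3LYP-D3(BJ)/def2-SVP in the gas phase. The blind forecast of -20.0 kcal/mol for the reaction energy in electronic energy between the separate, relaxed molecules of the two sides at ωB97M-V/def2-TZVP//B3LYP-D3(BJ)/def2-SVP in the gas phase lies 1.0 kcal/mol under the calculated value and counts as a hit.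

What does the same saddle point cost in the other kinds of energy? With the vibrations at rest counted in, going from electronic energy to electronic energy with zero-point energy at B3LYP-D3(BJ)/def2-SVP in the gas phase lowers the barrier, counted from the reactant at its lowest located minimum, by 1.5 kcal/mol. One kind further on, going from electronic energy to enthalpy at B3LYP-D3(BJ)/def2-SVP in the gas phase lowers the barrier, counted from the reactant at its lowest located minimum, by 1.9 kcal/mol. The free energy comes next, and here the result is a barrier of 34.4 kcal/mol in free energy (harmonic, 1 atm) above the reactant at its lowest located minimum at ωB97M-V/def2-TZVP//B3LYP-D3(BJ)/def2-SVP in the gas phase. What if the low modes are treated after Grimme? Then going from electronic energy to free energy (low modes after Grimme, 1 atm) at B3LYP-D3(BJ)/def2-SVP in the gas phase moves the barrier, counted from the reactant at its lowest located minimum, by 0.9 kcal/mol, which counts as about the same. One choice is left. The standard state of a free energy for a dissolved species is a concentration of one mole per litre, in place of the pressure of one atmosphere used for a gas. With that standard state the step has a barrier of 34.4 kcal/mol in free energy (harmonic, 1 M) above the reactant at its lowest located minimum at ωB97M-V/def2-TZVP//B3LYP-D3(BJ)/def2-SVP in the gas phase.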